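Reacting atoms first, as drawn in `C[C@@H:9]1[C:2](=O)[CH:6]=[C:4]1c1ccccc1F>>C/[CH:9]=[C:4](\c1ccccc1F)[CH:6]=[C:2]=O`: C9 carries a methyl group and a hydrogen and is a stereocentre, C2 is the carbonyl carbon, C6 carries one hydrogen, and C4 carries an aryl group. That aryl group is a phenyl ring with its fluorine on the carbon next to the one bonded to C4. The reactant is a four-membered ring ketone: the ring runs C9, C2, C6, C4 and back to C9, with the ring's double bond between C6 and C4. One molecule in, one molecule out, an isomerisation. C2-C9 breaks and the four-membered ring is gone. C2-C6 rises to a double bond, and C2, with its oxygen, is now the ketene carbon at the end of an open chain. C4-C9 rises to a double bond, drawn with the methyl group and the aryl group on the same side of it, and C9 is no longer a stereocentre. C6-C4 drops to a single bond, the link between the two new double bonds.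

We have computed 41 reactions of this reaction's class ourselves and counted them into a card (the numbers of one class's reactions, counted together); as drawn, each of them is an electrocyclic ring opening of a cyclobutenone to a vinylketene; without exception they start from a 4-methylcyclobutenone with a group at position 3; where a reaction has more than one path, the card counts the one that forms the new stereogenic double bond in the (Z) form. Electronic energies throughout, at ωB97M-V/def2-TZVP//B3LYP-D3(BJ)/def2-SVP in the gas phase; barriers are measured from the minimum at the reactant end of the path. The card's barriers: median 27.9 kcal/mol; eight in ten from 27.0 kcal/mol to 31.3 kcal/mol. On its own members, one left out at a time, the card's estimate errs by 1.0 kcal/mol on the mean and stays within two kcal/mol for 83% of them. For this reaction, left out of the count, the card says 27.9 kcal/mol. For this reaction the calculation gives a barrier of 28.1 kcal/mol. Among the card's barriers this one lies inside the span that holds eight of ten. By 0.2 kcal/mol the estimate is too low: a miss smaller than the card's mean error, 1.0 kcal/mol. At the saddle point, C2-C9 spans 2.08 Å to 2.12 Å over the card's middle eight tenths, is estimated at 2.09 Å and calculated at 2.09 Å.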